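One partner, `C[N+:8](=[CH2:1])[CH2-:3]`, is built around N8, which carries a methyl group and two methylene ends, C1 and C3. The drawing puts a formal positive charge on N8 and a formal negative charge on C3, and it joins N8 to C1 by a double bond. The other partner, `CCC/[CH:6]=[CH:2]/C`, is a disubstituted alkene: C2 carries a methyl group, C6 a propyl group, and the two groups stand trans across the double bond C2-C6. The reaction as drawn is `C[N+:8](=[CH2:1])[CH2-:3].CCC/[CH:6]=[CH:2]/C>>CCC[C@@H:6]1[CH2:3][N:8](C)[CH2:1][C@H:2]1C`. As drawn, from left to right, this step is a 1,3-dipolar cycloaddition of an azomethine ylide to an alkene.

Two bonds form, C1-C2 and C3-C6, which pairs the methylene end C1 with the methyl-bearing carbon C2 and the methylene end C3 with the propyl-bearing carbon C6. C1-N8 drops to a single bond, and C2-C6 drops to a single bond. The product, `CCC[C@@H:6]1[CH2:3][N:8](C)[CH2:1][C@H:2]1C`, contains a ring of five atoms, and around it run N8, C1, C2, C6 and C3. N8 bears no formal charge there and keeps its methyl group, while C2 and C6 are neighbours in the ring and each is a stereocentre. The transition state of this path is exo, with the methyl group on C2 as the reference group. What the drawing leaves open is the height of the climb and its place along the path, and for these the calculation is needed.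

In what comes next, the level is B3LYP-D3(BJ)/def2-SVP in the gas phase, the energies are given in electronic energy and a barrier is counted from the complex of the two partners, unless something else is named. Throughout, the bond orders are of Wiberg's kind, in the IAO basis. Attention goes to the distances C1-C2 and C3-C6: at 34% of the stretch of the path in which the bonds change, the electronic energy at B3LYP-D3(BJ)/def2-SVP in the gas phase is 3.9 kcal/mol above the complex of the two partners, with C1-C2 at 2.51 Å (bond order 0.24), C3-C6 at 2.46 Å (0.25). Where does the transition state lie? 34% of the stretch of the path in which the bonds change lies before the transition state. How far have the two forming bonds come at that transition state? The two forming bonds have made 23% of their change in bond order at the transition state, on average: by that measure (under 40% early, over 60% late) it is early; where it lies on the way, in per cent of the stretch, is another measure. How high is the barrier? The calculation gives a 3.9 kcal/mol barrier in electronic energy above the complex of the two partners at B3LYP-D3(BJ)/def2-SVP in the gas phase. Beside it stands a 5.8 kcal/mol barrier in electronic energy above the complex of the two partners at ωB97M-V/def2-TZVP//B3LYP-D3(BJ)/def2-SVP in the gas phase. The path has a single stage.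

The same two bonds, C1-C2 and C3-C6, are the ones to read at another point: at 74% of the stretch of the path in which the bonds change, the electronic energy at B3LYP-D3(BJ)/def2-SVP in the gas phase is 16.2 kcal/mol below the complex of the two partners, with C1-C2 at 2.04 Å (bond order 0.74), C3-C6 at 1.98 Å (0.76). The point at 74% of that stretch is not the path's end: its energy stands 43.0 kcal/mol above the minimum at the product end of the path. In the calculation the step has a reaction energy that comes to -59.2 kcal/mol in electronic energy between the minima at the two ends of the path at B3LYP-D3(BJ)/def2-SVP in the gas phase.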